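`[CH:1]#[N+:5][O-:9].C1C[C:2](=[O:7])C1>>C1C[C:2]2(C1)[O:9][N:5]=[CH:1][O:7]2`

`Cl[C:1]#[N+:5][O-:9].C1C[C:2](=[O:7])C1>>Cl[C:1]1=[N:5][O:9][C:2]2(CCC2)[O:7]1`

The two reactions shown share their class: either one, taken from left to right as drawn, is a 1,3-dipolar cycloaddition of a nitrile oxide to a carbonyl group.

Both reactions start from the same ketone, cyclobutanone, with C2 as its carbonyl carbon and O7 as its carbonyl oxygen. On the left-hand side of the hydrogen member it stands beside the parent nitrile oxide, and on that of the chloro member beside the nitrile oxide that carries chlorine on C1; each has the chain C1, N5, O9, with a positive formal charge on N5 and a negative one on O9. The right-hand side of each is one molecule: a five-membered ring of C1, N5, O9, C2 and O7, spiro-joined at C2 to the four-membered carbocycle. Two bonds form, C1-O7 and O9-C2. O7-C2 drops to a single bond, C1-N5 drops to a double bond, and the two formal charges are gone. The one group changed is the substituent on C1: hydrogen in the hydrogen member, chlorine in the chloro member. On each side it stands directly on C1, an atom whose bonds change.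

The reaction energies compared come from the single level B3LYP-D3(BJ)/def2-SVP, for the gas phase; reaction energies are ranked with their signs, the more negative being the lower, and not ranked at 1.0 kcal/mol or less apart; neither kind of energy has structures of its own: structures and harmonic frequencies are those of B3LYP-D3(BJ)/def2-SVP; either member's reaction energy is a difference between the separate, relaxed molecules of the two sides: right-hand side less left-hand side; in the zero-point-corrected energy each molecule's electronic energy is raised by the zero-point energy of its harmonic vibrations.

For the reaction energy in electronic energy the calculation returns -30.9 kcal/mol for the hydrogen member and -38.6 kcal/mol for the chloro member, so that the chloro member lies 7.7 kcal/mol lower.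

In the zero-point-corrected energy, -25.7 kcal/mol is computed as the reaction energy of the hydrogen member, -34.7 kcal/mol as that of the chloro member; the difference comes to 9.0 kcal/mol, and the lower value belongs to the chloro member.

Run the chloro member's reaction forwards and the hydrogen member's backwards, on paper: the energy of that exchange is the chloro member's reaction energy less the hydrogen member's.

Between electronic energy and the zero-point-corrected energy the shifts in reaction energy are +5.2 kcal/mol for the hydrogen member, +3.9 kcal/mol for the chloro member; that takes the difference from -7.7 kcal/mol to -9.0 kcal/mol: a change of 1.3 kcal/mol.

For 42 pairs from 42 reactions of the class, the median shift of a reaction energy is 4.4 kcal/mol in size, the median change of a difference 1.2 kcal/mol; eight in ten differences change by 1.5 kcal/mol or less; a lower member can be named in electronic energy in 40 pairs: in the zero-point-corrected energy the same member is lower in 40, the other in none, and the call is too close in none; that count includes this pair.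

Looking ahead to the next pair of this class, the difference in the zero-point-corrected energy can be put equal to the one in electronic energy, a rule that is off by 1.5 kcal/mol or less eight times out of ten; the ranking is kept in 40 of 40 ranked pairs; one reaction energy alone shifts by 4.4 kcal/mol in the median, at least double the 1.2 kcal/mol of a difference; whether the harmonic treatment is right in itself, these counts do not say.

The rule, applied to this pair, misses by 1.3 kcal/mol, within the 1.5 kcal/mol allowed; the chloro member stays the lower member, in electronic energy and in the zero-point-corrected energy.

How often such an estimate holds was counted on some computed cases of the class; for further cases it may hold less often.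

On the same geometries the more reliable ωB97M-V/def2-TZVP gives electronic reaction energies of -37.4 kcal/mol for the hydrogen member and -46.7 kcal/mol for the chloro member.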